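In `C1C[N+:5]([O-:4])=[CH:8]C1.CN(C)C(=O)C[C:2]#[CH:6]>>CN(C)C(=O)C[C:2]1=[CH:6][C@@H:8]2CCC[N:5]2[O:4]1`, the carbon C8 of the nitrone carries one hydrogen and a double bond to N5, and N5 bears O4, with a formal positive charge on N5 and a formal negative charge on O4. Both C8 and N5 belong to a five-membered ring. On the other partner, C6 is the terminal alkyne carbon with its hydrogen, while C2 carries a methylene group that leads on to the dimethylamide group. As drawn, from left to right, this step is a 1,3-dipolar cycloaddition of a nitrone to an alkyne. Two bonds form, C8-C6 and O4-C2. In the product, C8-N5 drops to a single bond and C6-C2 drops to a double bond. The reacting atoms form a ring of five atoms at the transition state.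

The forecaster reasoned that the nitrone should be reactive because its ring locks the dipole in a planar geometry. The forecaster judged that the methylene group should keep the amide out of conjugation with the triple bond, and that the alkyne would be neither strongly activated nor deactivated. It reasoned that an alkyne should be a somewhat poorer partner than an alkene because the transition state would have to bend a linear unit. It expected a barrier slightly above that of a comparable alkene. The forecaster reasoned that two pi bonds would be traded for two new sigma bonds, and it expected the ring fusion to temper the energy released a little.

For the numbers that follow, energies are given in electronic energy at ωB97M-V/def2-TZVP//B3LYP-D3(BJ)/def2-SVP in the gas phase and a barrier is counted from the separated molecules, unless something else is named. The calculation finds a barrier of 10.4 kcal/mol at ωB97M-V/def2-TZVP//B3LYP-D3(BJ)/def2-SVP in the gas phase, in electronic energy, above the separated molecules for this saddle point. Concerning this climb, the blind forecast of 14.0 kcal/mol for the barrier in electronic energy above the separated molecules at ωB97M-V/def2-TZVP//B3LYP-D3(BJ)/def2-SVP in the gas phase proved 3.6 kcal/mol too high.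

The separated molecules are one possible zero. The partners can also meet in a complex, a minimum of its own at the reactant end of the path. That second zero yields a barrier of 18.9 kcal/mol at ωB97M-V/def2-TZVP//B3LYP-D3(BJ)/def2-SVP in the gas phase, in electronic energy, above the complex of the two partners. Counted from the complex of the two partners the barrier in electronic energy at B3LYP-D3(BJ)/def2-SVP in the gas phase is 11.7 kcal/mol higher than counted from the separated molecules. The depth of the complex is no sharp number here: in a double-zeta basis close partners borrow each other's basis functions, and that lowers both the complex and the transition state by a few kcal/mol against the separated molecules.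

The level of theory is the next setting to vary. Across the levels, one set of structures, the saddle point and the minima on both sides as optimised at B3LYP-D3(BJ)/def2-SVP, gives a barrier in electronic energy above the separated molecules in the gas phase of 5.0 kcal/mol at B3LYP-D3(BJ)/def2-SVP, 4.9 kcal/mol at B3LYP-D3(BJ)/6-31G(d), 7.6 kcal/mol at ωB97X-D/def2-SVP, 13.0 kcal/mol at ωB97X-D/def2-TZVP and 10.4 kcal/mol at ωB97M-V/def2-TZVP. The first comparison changes the basis set alone: from B3LYP-D3(BJ)/def2-SVP to B3LYP-D3(BJ)/6-31G(d)//B3LYP-D3(BJ)/def2-SVP the barrier, counted from the separated molecules, moves by 0.1 kcal/mol: the two values count as about the same; both barriers are in electronic energy in the gas phase. The second changes the functional: from B3LYP-D3(BJ)/def2-SVP to ωB97X-D/def2-SVP//B3LYP-D3(BJ)/def2-SVP the barrier, counted from the separated molecules, rises by 2.6 kcal/mol; both barriers are in electronic energy in the gas phase. The third changes functional and basis set: from B3LYP-D3(BJ)/def2-SVP to ωB97X-D/def2-TZVP//B3LYP-D3(BJ)/def2-SVP the barrier, counted from the separated molecules, rises by 8.0 kcal/mol; both barriers are in electronic energy in the gas phase.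

The step leads on to the fused product. The path has a -43.4 kcal/mol reaction energy at ωB97M-V/def2-TZVP//B3LYP-D3(BJ)/def2-SVP in the gas phase, in electronic energy, between the minima at the two ends of the path. The same path shows a -39.5 kcal/mol reaction energy at B3LYP-D3(BJ)/def2-SVP in the gas phase, in electronic energy, between the minima at the two ends of the path. The calculation adds a -51.9 kcal/mol reaction energy at ωB97M-V/def2-TZVP//B3LYP-D3(BJ)/def2-SVP in the gas phase, in electronic energy, between the separate, relaxed molecules of the two sides. The blind forecast of -41.0 kcal/mol for the reaction energy in electronic energy between the separate, relaxed molecules of the two sides at ωB97M-V/def2-TZVP//B3LYP-D3(BJ)/def2-SVP in the gas phase proved 10.9 kcal/mol too high.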